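In `C[N-:2][N+:3]#[C:5]C(F)(F)F.CS[C:9]#[C:1]C>>CS[c:9]1[n:2](C)[n:3][c:5](C(F)(F)F)[c:1]1C`, four groups sit on the reacting atoms: a methyl group on N2, a trifluoromethyl group on C5, a methylthio group on C9 and a methyl group on C1. The step drawn here, read from left to right, is a 1,3-dipolar cycloaddition of a nitrile imine to an alkyne.

What does the nitrile imine bring? In `C[N-:2][N+:3]#[C:5]C(F)(F)F`, N2, N3 and C5 form an open chain. N2 carries the formal negative charge and its methyl group, and a single bond links it to N3. N3 carries the formal positive charge and is joined to C5 by a triple bond. C5 bears the trifluoromethyl group. No hydrogen stands on any of these three atoms.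

What does the alkyne bring? In `C[C:1]#[C:9]SC`, C1 and C9 are joined by a triple bond, and its two ends carry different groups. Sulfur of the methylthio group is bonded to C9, and the carbon of the methyl group is bonded to C1. Neither end has a hydrogen.

Which atoms join? C5-C1 forms between the carbon with the trifluoromethyl group and the carbon with the methyl group. N2-C9 forms between the nitrogen with the methyl group and the carbon with the methylthio group. With the product written in localised bonds, C5-N3 drops to a double bond, and C1-C9 drops to a double bond. No bond breaks.

What is new in the product? `CS[c:9]1[c:1](C)[c:5](C(F)(F)F)[n:3][n:2]1C` holds a new ring of five atoms with no formal charges. N3 is the ring atom that bears no group, and the other four keep the groups they brought.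

On geometries from B3LYP-D3(BJ)/def2-SVP throughout: electronic energies in the gas phase, with barriers from the separated molecules.

-8.4 kcal/mol: by so much this step's barrier moves from B3LYP/def2-SVP, 12.1 kcal/mol, to B3LYP-D3(BJ)/def2-SVP, 3.7 kcal/mol. Over 103 steps of the class, computed alike, that change has a median of -5.8 kcal/mol; its middle eight tenths run from -7.5 kcal/mol to -4.8 kcal/mol: this step lies under the lower end of that span. Add the class's median to a barrier at B3LYP/def2-SVP: in eight of ten or more of these steps the sum lay within 1.7 kcal/mol of the barrier at B3LYP-D3(BJ)/def2-SVP; on a next step of the class allow for as much. For this step the sum did not come within the allowance: 6.3 kcal/mol, 2.6 kcal/mol from its barrier at B3LYP-D3(BJ)/def2-SVP; taken as it is, the barrier at B3LYP/def2-SVP misses that at B3LYP-D3(BJ)/def2-SVP by 8.4 kcal/mol; this step is one of the 103 steps counted.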